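Start with the groups on the reacting atoms, as drawn: `O=C(C(F)(F)F)[C@H:4]([C:1]#[CH:8])[O:7][CH:5]=[CH2:9]>>O=C(C(F)(F)F)[CH:4]=[C:1]=[CH:8][CH2:9][CH:5]=[O:7]`. On the left side, C4 bears one hydrogen and a trifluoroacetyl group, and it also carries the alkyne carbon C1 and the ether oxygen O7. The step drawn here, read from left to right, is a propargyl Claisen-type [3,3]-sigmatropic rearrangement to an allene.

What is the reactant, then? It is a ketone with a trifluoromethyl group on its carbonyl carbon, and C4, the carbon next to that carbonyl, is drawn as a stereocentre. Where does the alkyne end? It ends at C8, which bears one hydrogen, while C1 is bonded to C4 and C8 alone. The oxygen O7 links C4 to C5 of a vinyl group: C5 bears one hydrogen, and C9 is a methylene end. Neither molecule holds a ring as drawn.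

Which bonds change? C9-C8 forms, joining the methylene end to the alkyne terminus. O7-C4 breaks, which parts the ether at the side of C4. Along the chain, C5-O7 rises to a double bond and C9-C5 drops to a single bond. On the other side, C4-C1 rises to a double bond, and C1-C8 drops from a triple to a double bond. At the saddle point, the six reacting atoms form a ring, and the trifluoroacetyl carbonyl group is s-cis to the developing C4-C1 double bond.

What is new in the product? C4, C1 and C8 now make up an allene, with C4 still bearing its hydrogen and the trifluoroacetyl group. C8 bears the methylene C9, and C5 is an aldehyde carbon with O7 as its carbonyl oxygen.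

On geometries from B3LYP-D3(BJ)/def2-SVP throughout: electronic energies in the gas phase, with barriers from the reactant at its lowest located minimum. This step's barrier is 31.4 kcal/mol at M06-2X/def2-TZVP and 30.0 kcal/mol at ωB97M-V/def2-TZVP: it moves by -1.4 kcal/mol. That move has a median of -1.2 kcal/mol in its class (112 steps computed alike) and runs from -1.8 kcal/mol to -0.9 kcal/mol in eight of ten: this step lies inside that span. Add the class's median to a barrier at M06-2X/def2-TZVP: in eight of ten or more of these steps the sum lay within 0.6 kcal/mol of the barrier at ωB97M-V/def2-TZVP; on a next step of the class allow for as much. For this step too the sum came within the allowance: 30.2 kcal/mol, 0.2 kcal/mol from its barrier at ωB97M-V/def2-TZVP; taken as it is, the barrier at M06-2X/def2-TZVP misses that at ωB97M-V/def2-TZVP by 1.4 kcal/mol; this step is itself among the 112 steps counted.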